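`C[C:6]#[N+:4][O-:9].O=C1CCC[CH:5]=[C:1]1F`

A methyl group sits on C6 of `C[C:6]#[N+:4][O-:9]`. The only other neighbour of C6 is N4, to which it is joined by a triple bond. N4 bears the positive formal charge, and O9, bonded to N4, bears the negative one. The other reactant, `O=C1CCC[CH:5]=[C:1]1F`, is a ketone whose ring contains six carbon atoms: the carbonyl carbon, the two carbons of a double bond and three methylene groups. The reacting atoms of this molecule are the two carbons of the double bond. C1 bears a fluorine atom and is bonded to the carbonyl carbon. C5 bears one hydrogen atom and is bonded to a methylene group of the ring. The three methylene groups stand in a row between C5 and the carbonyl carbon.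

Two bonds form in the reaction. C6-C1 forms between the methyl-bearing carbon and the fluorine-bearing ring carbon, and O9-C5 forms between the oxygen and the hydrogen-bearing ring carbon. C1-C5 drops to a single bond. C6-N4, drawn as a triple bond in the reactant, is drawn as a double bond in the product.

The product, `C[C:6]1=[N:4][O:9][C@@H:5]2CCCC(=O)[C@:1]12F`, holds two fused rings: a five-membered ring containing one oxygen atom and one nitrogen atom, and the six-membered ring of the ketone. The new ring runs through C6, N4, O9, C5 and C1, and it shares C1 and C5 with the carbocycle. N4 and O9 carry no formal charge in the product. The methyl group stays on C6. The fluorine atom stays on C1, which is now bonded to fluorine, C6, C5 and the carbonyl carbon. The hydrogen atom stays on C5, which now also carries O9. The carbonyl group remains in the six-membered ring, next to C1, and the three methylene groups remain between the carbonyl carbon and C5.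

As drawn, this reaction is a 1,3-dipolar cycloaddition of a nitrile oxide to an alkene; a card of that class is counted over 51 such reactions that we have computed ourselves, each with a path that joins its two ends; all of them pair a nitrile oxide with a cyclic enone, and vary in the group on the nitrile oxide's carbon and in the group on the double-bond carbon beside the carbonyl carbon of the cyclohexenone. The level is ωB97M-V/def2-TZVP//B3LYP-D3(BJ)/def2-SVP in the gas phase, the energies are electronic, and a barrier counts from the separated molecules. From 8.6 kcal/mol to 14.5 kcal/mol run the middle eight tenths of the card's barriers; the median of all is 12.2 kcal/mol. Tried on its own members, each left out in turn, the median of the others misses the calculated barrier by 2.0 kcal/mol on the mean; 57% of these estimates lie within two kcal/mol. The card's estimate for this reaction, made without it, comes to 12.2 kcal/mol. Computed for this reaction itself, the barrier is 10.8 kcal/mol. This barrier lies inside the span in which eight of ten of the card's barriers lie. At 1.4 kcal/mol too high, the estimate's miss is smaller than the card's mean error of 2.0 kcal/mol. At the saddle point, C6-C1 measures 2.12 Å to 2.28 Å in eight of ten of the card's reactions, 2.21 Å by the card's estimate and 2.18 Å in the calculation; O9-C5 measures 2.20 Å to 2.56 Å in eight of ten of the card's reactions, 2.33 Å by the card's estimate and 2.16 Å in the calculation. The saddle point is early, judged by how far the bond changes have come.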